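Problem. Butadiene `C=CC=C` and vinyl alcohol `C=CO` are drawn as combining in one step to the alcohol `C=CC(C=C)CO`: `C=C[CH:9]=[CH2:3].C=[CH:8][OH:2]>>C=C[CH:9]([CH2:3][OH:2])[CH:8]=C`. How high is the barrier, and is the transition state early, central or late? On the convention for the answer: the level is B3LYP-D3/TZVP in the gas phase and the energies are given in electronic energy, unless something else is named; a barrier is counted from the separate reactants, each as the data set optimised it on its own. The saddle point and the energies, at B3LYP-D3/TZVP, come from the RGD1 data set, which assigned the saddle point to this reaction with a trained classifier and reports no path followed from it at a DFT level; ours, on the data set's geometries, are the bond orders and charges, at B3LYP-D3(BJ)/def2-SVP.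

Solution. I read the structures before anything else. In the reactants O2 is bonded to C8, the oxygen-bearing carbon of vinyl alcohol, and C9 and C3 share one double bond of the diene. In the product C8 is bonded to C9, and the hydroxyl group sits on C3. So C8-C9 forms, O2-C3 forms and O2-C8 breaks. The double bond C9-C3 drops to a single bond. The vinyl group on C8 is drawn unchanged on both sides, and so is the second vinyl group on C9. The four atoms C8, C9, C3 and O2 make up a ring of four at the saddle point.

What would one make of such a ring from the drawing alone? The forecaster reasoned that a closed array of four interacting orbitals cannot be bonding throughout, so that the transition state should carry a heavy penalty. It reasoned that nothing in these two molecules should relieve that penalty. In the forecaster's view the hydroxyl group was a poor leaving group, and the forecaster judged the enol carbon a weak nucleophile toward a neutral diene. The forecaster thought the two vinyl groups could spread some charge and soften the cost slightly. On these reasons a very high barrier was expected.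

For the height of the climb the calculation gives a barrier in electronic energy at B3LYP-D3/TZVP in the gas phase (above the separate reactants, each as the data set optimised it on its own) that comes to 68.7 kcal/mol. On that height: the blind forecast of 55.0 kcal/mol for the barrier in electronic energy at B3LYP-D3/TZVP in the gas phase (above the separate reactants, each as the data set optimised it on its own) came out 13.7 kcal/mol too low. For the balance of the two sides the calculation gives a reaction energy in electronic energy at B3LYP-D3/TZVP in the gas phase (between the molecules of the two sides, each as the data set optimised it on its own) that comes to -13.0 kcal/mol. The way back then has an 81.7 kcal/mol reverse barrier in electronic energy at B3LYP-D3/TZVP in the gas phase (above the product as the data set optimised it on its own).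

Next question: where does the oxygen sit in the ring of four? The forecaster pictured O2 roughly between its old and its new carbon, with both bonds expected to be well stretched. It expected the breaking bond to be somewhat shorter than the forming one. The calculated saddle point shows lengths of 1.79 Å for C8-C9 and 1.82 Å for O2-C3 and 1.61 Å for O2-C8 at the transition state. On the new carbon-oxygen bond: the forecast of 2.05 Å for O2-C3 came out 0.23 Å too long. On the old one: the forecast of 1.95 Å for O2-C8 came out 0.34 Å too long.

Lengths alone do not tell how much bonding has changed, and bond orders serve for that; by bond order is meant the Wiberg bond order in the IAO basis, by charge the IAO charge, at B3LYP-D3(BJ)/def2-SVP on the data set's geometries. The calculation gives C8-C9 with a bond order of 0.64 at the transition state, O2-C3 with a bond order of 0.52 and O2-C8 with a bond order of 0.66. The former double bond of the diene appears as C9-C3 with a bond order of 1.17. On how much of its change each bond has made: C8-C9 stands at 64% of its change in bond order, O2-C3 stands at 53% of its change in bond order, and O2-C8 stands at 39% of its change in bond order. On the carbon-carbon bond and the old carbon-oxygen bond: at the transition state, C8-C9 is further along than O2-C8. Over the whole set, the three forming and breaking bonds have made 52% of their change in bond order on average at the transition state. On the kind of transition state: this is a central transition state.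

Answer: a barrier of 68.7 kcal/mol in electronic energy at B3LYP-D3/TZVP in the gas phase (above the separate reactants, each as the data set optimised it on its own); a central transition state.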